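`C[CH:4]([CH:7]=[CH2:9])[CH2:1][CH2:2]N`

Six reacting atoms, H2, C2, C1, C4, C7 and C9, form the ring at the saddle point in which the bonds of this step change: `C[CH:4]([CH:7]=[CH2:9])[CH2:1][CH2:2]N>>C/[CH:4]=[CH:7]\[CH3:9].N[CH:2]=[CH2:1]`. This step is classed by the bonds that change in it: a carbon-hydrogen bond forms, a carbon-carbon bond breaks, a carbon-hydrogen bond breaks, two carbon-carbon single bonds become double bonds and a carbon-carbon double bond becomes a single bond; the other members are steps that start from one molecule, taken from two public data sets and computed anew, that share this pattern. Membership goes by the changing bonds and by which of them share an atom, not by what else the molecule bears; the largest member has 10 non-hydrogen atoms. The reactant is an open-chain primary amine with five carbons in its chain and one methyl branch. C9 is the terminal methylene of a vinyl group, joined by a double bond to C7. C7 is bonded to C4, a methine carbon that also carries the methyl group. C4 is bonded to the methylene carbon C1, and C1 to C2, which bears the amino group and the hydrogen H2. The C9-H2 bond forms and the H2-C2 bond breaks, which places H2 on the terminal carbon of the former vinyl group. The C4-C1 bond breaks, and the chain separates into two molecules. C2-C1 rises to a double bond, C4-C7 rises to a double bond, and C9-C7 drops to a single bond. The products are ethenamine, with the amino group on C2, and cis-butene, in which C9 is now a methyl group on C7, cis to the methyl group on C4 across the new double bond. In this class one molecule passes through the saddle point; its barriers here are measured from the minimum at the reactant end of the path, at B3LYP-D3(BJ)/def2-SVP, on that level's own geometries and harmonic frequencies, the gas ideal at 1 atm, 298.15 K. The Gibbs free energy of activation is the electronic barrier plus the changes in zero-point energy and thermal enthalpy, plus the entropy term, which is minus the temperature times the change in entropy. This step's barrier goes from 52.3 kcal/mol in electronic energy to 48.4 kcal/mol in free energy: by -3.9 kcal/mol. 41 of this class's steps give a median correction of -3.9 kcal/mol; their middle four fifths span -5.4 kcal/mol to -2.7 kcal/mol; the step told here lies inside that range. On a further step of the class take 3.9 kcal/mol off the electronic barrier and keep a margin of 1.5 kcal/mol: that held in at least four of five counted steps. On this step the rule predicts 48.4 kcal/mol, the calculation finds 48.4 kcal/mol, 0.0 kcal/mol away, inside the margin.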